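The thiophene, the triazole that carries it and the cyclohexane ring stay in place on both sides of the step, as does the arene on ruthenium: `c1cc(-c2cn([C@H]3CCCC[C:3]3=[O:1])nn2)cs1.[RuH:5]<-1<-2<-3<-4<-5<-6(<-[c]7([cH]2[c]6(C)[cH]3[c]4([cH]57)C)C)[N](S(=O)(C)=O)CC[NH2:6]1>>c1cc(-c2cn([C@H]3CCCC[C@H:3]3[OH:1])nn2)cs1.[Ru:5]1<-2<-3<-4<-5<-6([NH:6]CC[N]1S(=O)(C)=O)<-[cH]1[c]2(C)[cH]3[c]4([cH]5[c]16C)C`. What happens here is a transfer of two hydrogens, one from ruthenium and one from nitrogen, to a carbonyl group. In the starting complex Ru5 holds mesitylene and a mesylated ethylenediamine. The hydride H5 sits directly on Ru5, and the diamine nitrogen N6 carries H6. The ketone carbon C3 is bonded to O1 and to the ring carbon that bears the triazole. The source of both geometries and energies is the neural network potential OrbMol v2. As drawn, C3-H5 and O1-H6 form while Ru5-H5 and N6-H6 break. This is a single step of the cycle, from a complex taken as already formed. At the start and at the end the two drawn molecules lie together as one complex. The organic product is a cyclohexanol, and the metal ends as an amido complex without its hydride.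

The forecaster was given the structures, the type of step, the method and a remark on the start, and no number. The forecaster reasoned that the sulfonyl group drew electron density from the metal and made the hydride somewhat less eager to leave, while the electron-rich arene partly offset that pull. It judged that the triazole on the neighbouring carbon made C3 more electrophilic and favoured hydride delivery, despite some crowding from the ring substituent. It expected a concerted, asynchronous outer-sphere step in which the hydride led while H6 stayed largely on N6, held in a strong hydrogen bond to O1. It reasoned that a hydrogen-bonded start and the lack of any surroundings to stabilise charge separation pointed to a small barrier, though the second reason is mistaken, since leaving a developing charge separation unstabilised tends to raise a barrier. The forecaster judged the exchange of a carbonyl bond for new carbon-hydrogen and oxygen-hydrogen bonds, at the cost of metal-hydride and nitrogen-hydrogen bonds, to be close to balanced. It expected a slightly uphill result, with the product alcohol hydrogen-bonded to the basic amido nitrogen. It also judged that H5 stayed fairly close to the metal at the transition state, with the new carbon-hydrogen bond still long.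

OrbMol v2 was fitted to ωB97M-V/def2-TZVPD; a small network taught at this level on like steps corrected its electronic energies. Electronic energies include no zero-point energy, while a hydrogen moves in this step. Barriers are counted from the starting form, as gas-phase electronic energy. The path passes through a saddle point 17.7 kcal/mol above the start. The start is one located arrangement of the partners, in one conformer, which need not be the lowest. For the barrier the guess came to 8.0 kcal/mol, 9.7 kcal/mol too low. The end lies 3.4 kcal/mol above the start, which leaves a barrier of 14.3 kcal/mol for the way back. The guess for the end minus the start, 1.0 kcal/mol, came out 2.4 kcal/mol too low.

The hydride still bridges metal and carbon at the saddle point, nearer to carbon, while the proton is on the move. C3-H5 is 1.25 Å at the saddle point, and Ru5-H5 is 1.88 Å in the transition structure. The forecast of 1.60 Å for C3-H5 at the saddle was 0.35 Å too long. On Ru5-H5 in the transition state the forecaster offered 1.74 Å, which is 0.14 Å too short. O1-H6 is 1.31 Å in the transition structure, and at the saddle point N6-H6 comes to 1.18 Å. O1-C3 stands at 1.32 Å in the transition state, and Ru5-N6 is 2.09 Å at the saddle. The angle Ru5-H5-C3 measures 151° at the saddle point, and the angle N6-H6-O1 is 167° in the transition state. No bond lengths are given for the start and the end, as too few were checked. A stop on the way, at an ion pair in which only the hydride has moved, is not ruled out by this method, and it would mean a second saddle point.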